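As drawn, the five-membered ring of the reactant `COc1ccc([C:4]2=[C:8](C)[CH2:1][S:5](=O)(=O)[CH2:9]2)cc1` holds S5 between two methylene carbons, C1 and C9, and S5 carries two oxygen atoms. The ring's double bond joins C4 and C8. C8 is bonded to C1 and carries a methyl group, while C4 is bonded to C9 and carries a para-methoxyphenyl ring. Both substituents thus sit on the two inner carbons of the ring, next to the methylene carbons that hold sulfur, and C1 and C9 themselves bear none.

As drawn, from left to right, this step is a cheletropic loss of sulfur dioxide from a 3-sulfolene to a diene.

Reading the two sides against each other, C1-S5 breaks and C9-S5 breaks. C1-C8 rises to a double bond, C4-C9 rises to a double bond, and C8-C4 drops to a single bond. The product side holds the diene `C=C(C)C(=C)c1ccc(OC)cc1` and sulfur dioxide, `O=S=O`.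

How high should the barrier be, judging from these structures alone? One would expect radical-like character to emerge at C4 and C8 in the transition state. The forecaster reasoned that the methyl group would stabilise that character and that the aryl ring would stabilise it more strongly. The forecaster expected a barrier beneath that of an unsubstituted sulfolene. The forecaster reasoned that the step would trade two carbon-sulfur bonds for one further carbon-carbon pi bond and for the sulfur-oxygen bonds of free sulfur dioxide. It expected conjugation of the new diene with the aryl ring to tip the electronic balance downhill.

The level is ωB97M-V/def2-TZVP//B3LYP-D3(BJ)/def2-SVP in the gas phase and the energies are given in electronic energy, unless something else is named; a barrier is counted from the reactant at its lowest located minimum. The climb to the saddle point comes out as a barrier of 35.4 kcal/mol in electronic energy above the reactant at its lowest located minimum at ωB97M-V/def2-TZVP//B3LYP-D3(BJ)/def2-SVP in the gas phase. The blind forecast of 32.0 kcal/mol for the barrier in electronic energy above the reactant at its lowest located minimum at ωB97M-V/def2-TZVP//B3LYP-D3(BJ)/def2-SVP in the gas phase came out 3.4 kcal/mol too low.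

Across the whole step the calculation arrives at a 19.9 kcal/mol reaction energy in electronic energy between the separate, relaxed molecules of the two sides at ωB97M-V/def2-TZVP//B3LYP-D3(BJ)/def2-SVP in the gas phase. As for the overall balance, the blind forecast of -6.0 kcal/mol for the reaction energy in electronic energy between the separate, relaxed molecules of the two sides at ωB97M-V/def2-TZVP//B3LYP-D3(BJ)/def2-SVP in the gas phase came out 25.9 kcal/mol too low.

The same optimised geometries can also be taken to other levels. With the saddle point and the minima on both sides kept as optimised at B3LYP-D3(BJ)/def2-SVP, the barrier in electronic energy above the reactant at its lowest located minimum in the gas phase comes to 20.7 kcal/mol at B3LYP-D3(BJ)/def2-SVP, 34.4 kcal/mol at PBE0-D3(BJ)/def2-TZVP, 31.0 kcal/mol at ωB97X-D/6-311+G(d,p) and 35.4 kcal/mol at ωB97M-V/def2-TZVP. Going from B3LYP-D3(BJ)/def2-SVP to PBE0-D3(BJ)/def2-TZVP//B3LYP-D3(BJ)/def2-SVP, in electronic energy in the gas phase, raises the barrier, counted from the reactant at its lowest located minimum, by 13.7 kcal/mol. In the same comparison, going from B3LYP-D3(BJ)/def2-SVP to ωB97X-D/6-311+G(d,p)//B3LYP-D3(BJ)/def2-SVP, in electronic energy in the gas phase, raises the barrier, counted from the reactant at its lowest located minimum, by 10.3 kcal/mol.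

Solvent models come last. Going from the gas phase to a conductor-like polarizable continuum model of acetonitrile at B3LYP-D3(BJ)/def2-SVP, in electronic energy, raises the barrier, counted from the reactant at its lowest located minimum, by 1.7 kcal/mol. With the second acetonitrile model, going from the gas phase to the SMD (solvation model based on density) continuum model of acetonitrile at B3LYP-D3(BJ)/def2-SVP, in electronic energy, raises the barrier, counted from the reactant at its lowest located minimum, by 2.1 kcal/mol. For the remaining solvent, going from the gas phase to the SMD (solvation model based on density) continuum model of toluene at B3LYP-D3(BJ)/def2-SVP, in electronic energy, raises the barrier, counted from the reactant at its lowest located minimum, by 1.3 kcal/mol.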